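`C[C:5](=O)[O:9]/[C:8](C)=[N:2]/c1ccc(C#N)cc1>>C[C:5](=O)[N:2](c1ccc(C#N)cc1)[C:8](C)=[O:9]`

`COC/[N:2]=[C:8](\C)[O:9][C:5](C)=O>>COC[N:2]([C:8](C)=[O:9])[C:5](C)=O`

Taken from left to right as drawn, the one reaction is a Mumm rearrangement and so is the other.

The single change between the two structures is the group on N2: a 4-cyanophenyl ring in the 4-cyanophenyl member, a methoxymethyl group in the methoxymethyl member. On the left-hand side of each reaction, an acetyl group, whose carbonyl carbon is C5, is bonded through O9 to C8. C8 carries a methyl group and a double bond to N2, and N2 carries the varied group. On the right-hand side, N2 bears three groups: the varied group and two acetyl groups, one with C5 as its carbonyl carbon and one with C8, whose carbonyl oxygen is O9. The N2-C5 bond is new on the right-hand side, and the O9-C5 bond is gone. C8-O9 rises to a double bond and C8-N2 drops to a single bond. The varied group sits on N2 on both sides, directly on an atom whose bonds change. In the 4-cyanophenyl member, a ring carbon is bonded to N2, and the cyano group sits on the ring carbon opposite that one. In the methoxymethyl member, the methylene carbon is bonded to N2, and the methoxy oxygen stands next to the methylene carbon, with its methyl group beyond it.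

Gas phase and electronic energy are common to the four reaction energies; the four numbers rest on the structures optimised at B3LYP-D3(BJ)/def2-SVP; either member's reaction energy is a difference between the reactant and the product, each at its lowest located minimum: right-hand side less left-hand side; which member has the lower, that is the more negative, reaction energy is said only for differences above 1.0 kcal/mol.

At M06-2X/def2-TZVP, -9.2 kcal/mol is computed as the reaction energy of the 4-cyanophenyl member, -17.4 kcal/mol as that of the methoxymethyl member; the methoxymethyl member's reaction energy is the lower of the two, by 8.2 kcal/mol.

The 4-cyanophenyl member has a reaction energy of -10.2 kcal/mol at ωB97M-V/def2-TZVP, the methoxymethyl member one of -17.6 kcal/mol, so that the methoxymethyl member lies 7.4 kcal/mol lower.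

The methoxymethyl member's reaction energy less the 4-cyanophenyl member's equals the energy of an exchange on paper, in which the methoxymethyl member's reaction runs forwards and the 4-cyanophenyl member's backwards.

Putting ωB97M-V/def2-TZVP in place of M06-2X/def2-TZVP shifts the 4-cyanophenyl member's reaction energy by -1.0 kcal/mol and the methoxymethyl member's by -0.2 kcal/mol; the difference reads -8.2 kcal/mol at M06-2X/def2-TZVP and -7.4 kcal/mol at ωB97M-V/def2-TZVP and so changes by 0.8 kcal/mol.

In this class, where 136 pairs of 109 reactions are counted, 0.2 kcal/mol is the median size of a difference's change, 0.3 kcal/mol that of a reaction energy's shift; in eight pairs out of ten the change is 1.0 kcal/mol or less; a lower member can be named at M06-2X/def2-TZVP in 103 pairs: at ωB97M-V/def2-TZVP the same member is lower in 102, the other in none, and the call is too close in 1; this pair is part of that count.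

If the pair is a new one of this class, no correction is applied: the difference at M06-2X/def2-TZVP is taken over at ωB97M-V/def2-TZVP, and eight times out of ten that misses by 1.0 kcal/mol or less; the lower member stays the lower in 102 of 103 pairs that can be ranked; for a single reaction energy the median shift is 0.3 kcal/mol, above the difference's 0.2 kcal/mol yet under two times that; the 1.0 kcal/mol reflects how the differences scatter, not how accurate either level is.

This pair's own difference changes by 0.8 kcal/mol between the two settings, within the rule's 1.0 kcal/mol; the ranking is the same both times: the methoxymethyl member lies lower at M06-2X/def2-TZVP and at ωB97M-V/def2-TZVP.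

How often such an estimate holds was counted on some computed cases of the class; for further cases it may hold less often.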